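Two bonds have to be made in `O=C(c1cccc([C:7]#[N+:5][S-:8])c1)C(F)(F)F.CO[CH:6]=[CH2:1]>>CO[C@H:6]1[S:8][N:5]=[C:7](c2cccc(C(=O)C(F)(F)F)c2)[CH2:1]1`: C7-C1 and S8-C6. As drawn, from left to right, this step is a 1,3-dipolar cycloaddition of a nitrile sulfide to an alkene. On the drawing, no bond breaks outright, yet two others change. C7-N5 is triple on the left and double on the right, and C1-C6 drops to a single bond.

In the nitrile sulfide, `O=C(c1cccc([C:7]#[N+:5][S-:8])c1)C(F)(F)F`, N5 stands between C7 and S8, with a formal positive charge on N5 and a formal negative charge on S8. C7 also carries the aryl ring, and that ring bears the trifluoroacetyl group in the meta position. In the alkene, `[CH2:1]=[CH:6]OC`, C6 carries the methoxy group and C1 is the methylene end. C7 is joined to C1 and S8 to C6, so a ring closes through N5. The left side holds two separate molecules and the right side one, with C7, N5, S8, C6 and C1 in the ring. C6 keeps its methoxy group and gains S8, and C1 becomes a ring methylene between C6 and C7. The product, `CO[C@@H]1CC(c2cccc(C(=O)C(F)(F)F)c2)=NS1`, holds a five-membered ring in which sulfur and nitrogen are neighbours.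

Two conventions serve for what comes next: barriers are counted from the complex of the two partners; unless something else is named they are given in electronic energy, in the gas phase, at B3LYP-D3(BJ)/def2-SVP. For the bonds, by bond order is meant the Wiberg bond order in the IAO basis.

Where on the path does the transition state lie? The transition state lies at 26% of the stretch of the path in which the bonds change. Judged by how far the bond changes have come, the transition state is early. How high is the barrier to reach it? The calculation finds a barrier of 11.8 kcal/mol in electronic energy above the complex of the two partners at B3LYP-D3(BJ)/def2-SVP in the gas phase. Beside it stands a barrier of 14.7 kcal/mol in electronic energy above the complex of the two partners at ωB97M-V/def2-TZVP//B3LYP-D3(BJ)/def2-SVP in the gas phase. The atoms to watch are C7 and C1, and S8 and C6: at 26% of the stretch of the path in which the bonds change the electronic energy at B3LYP-D3(BJ)/def2-SVP in the gas phase is 11.8 kcal/mol above the complex of the two partners, with C7-C1 at 2.25 Å (bond order 0.28), S8-C6 at 3.05 Å (0.16).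

Do the two new bonds change together, or one after the other? Along the path S8-C6 lags behind C7-C1. Bond by bond, C7-C1 is half changed at 38% of the stretch of the path in which the bonds change, and S8-C6 is half changed at 54% of that stretch. The path has a single stage.

The two bonds in question join C7 to the methylene end and S8 to the carbon that bears the methoxy group. How far have C7-C1 and S8-C6 come close to the far side of the stretch? At 99% of the stretch of the path in which the bonds change the electronic energy at B3LYP-D3(BJ)/def2-SVP in the gas phase is 30.2 kcal/mol below the complex of the two partners, with C7-C1 at 1.52 Å (bond order 0.98), S8-C6 at 2.08 Å (0.82). The point at 99% of that stretch is not the path's end: its energy stands 5.1 kcal/mol above the minimum at the product end of the path. The calculation gives a reaction energy of -35.3 kcal/mol in electronic energy between the minima at the two ends of the path at B3LYP-D3(BJ)/def2-SVP in the gas phase. With the geometries unchanged, a better level, ωB97M-V/def2-TZVP, gives this step a reaction energy of -46.1 kcal/mol.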